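How far does the barrier of this step depend on the kind of calculation behind it, and what do I allow for on a next step of its class?

Let us begin with the groups around the reacting atoms in the step as drawn: `CS[C:5]([O:4][CH2:1][C:2](c1ccncc1)=[CH2:6])=[S:7]>>CS[C:5](=[O:4])[S:7][CH2:6][C:2](c1ccncc1)=[CH2:1]`. The step drawn here, read from left to right, is a concerted [3,3] rearrangement of an O-allylic thiono compound to the S-allylic thiolo compound.

In the reactant, C5 carries the methylthio group, a double bond to S7 and a single bond to O4. O4 is bonded to the methylene carbon C1, and C1 is bonded to C2. C2 bears a pyridine ring, attached through the ring carbon opposite the nitrogen, and a double bond to the terminal methylene carbon C6. In the step, S7-C6 forms and O4-C1 breaks. C5-O4 rises to a double bond and S7-C5 drops to a single bond. C1-C2 rises to a double bond and C2-C6 drops to a single bond. The product has C6 as a methylene carbon on sulfur and C1 as the terminal alkene carbon. At the saddle point the reacting atoms form a ring of six atoms, in a boat shape.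

On geometries from B3LYP-D3(BJ)/def2-SVP throughout: electronic energies in the gas phase, with barriers from the reactant at its lowest located minimum. Between B3LYP/def2-SVP and B3LYP-D3(BJ)/def2-SVP this step's barrier moves by -2.5 kcal/mol: from 27.0 kcal/mol to 24.5 kcal/mol. The 201 steps of its class computed alike show -2.2 kcal/mol in the median for that change, eight of ten between -3.5 kcal/mol and -1.0 kcal/mol: this step lies inside that span. The barrier at B3LYP/def2-SVP with the class's median added came within 1.3 kcal/mol of the barrier at B3LYP-D3(BJ)/def2-SVP in eight of ten or more of these steps: allow for as much on a next step of the class. With nothing added this step's barrier at B3LYP/def2-SVP lies 2.5 kcal/mol from the one at B3LYP-D3(BJ)/def2-SVP; the class's median brings it to 24.8 kcal/mol, which is 0.3 kcal/mol off: within the allowance. This step is itself among the 201 steps counted.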